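Here is the step, and you start with the groups on its reacting atoms: `C[C@@:9]1([CH:1]=O)[CH:5]=[CH:3][CH:6]=[C:7]1C1CCCC1>>C[C:9]1=[C:7](C2CCCC2)[CH:6]=[CH:3][C@H:5]1[CH:1]=O`. As drawn, from left to right, this step is a [1,5]-sigmatropic shift of an acyl group around a cyclopentadiene ring.

What sits at C9? Four things: a methyl group, a formyl group whose carbon is C1, and the ring neighbours C5 and C7. C9 is the saturated carbon of the ring, and as drawn it is a stereocentre. What lies next to it? On one side you find C5, which bears a hydrogen and is double-bonded to C3. On the other side you find C7, which bears the cyclopentyl group and is double-bonded to C6. C3 and C6 each carry one hydrogen, and a single bond joins them to complete the ring.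

Which bonds change? The formyl carbon C1 changes its ring partner: C1-C9 breaks and C1-C5 forms. The hydrogen on C1 and its carbon-oxygen double bond stay as they are. What happens to the double bonds of the ring? C5-C3 drops to a single bond and C6-C7 drops to a single bond, while C3-C6 rises to a double bond and C9-C7 rises to a double bond.

And what is new in the product? C5 is now the saturated ring carbon and the new stereocentre, bearing the formyl group and a hydrogen. C9 has kept its methyl group and C7 its cyclopentyl group, and these two substituents now stand on the two ends of one double bond.

Counted from the reactant at its lowest located minimum: electronic energies, gas phase, geometries from B3LYP-D3(BJ)/def2-SVP throughout. This step's barrier is 15.0 kcal/mol at B3LYP-D3(BJ)/def2-SVP and 14.6 kcal/mol at B3LYP-D3(BJ)/def2-TZVP: it moves by -0.4 kcal/mol. The class's own record, 136 steps computed alike: a median move of +0.3 kcal/mol, eight of ten from -0.4 kcal/mol to +0.8 kcal/mol: this step lies at the lower edge of that span. A small median move, +0.3 kcal/mol: what counts on a next step of this class computed alike is the allowance, 0.7 kcal/mol around the barrier at B3LYP-D3(BJ)/def2-SVP with the median added: it held in eight of ten or more of these steps. This step's own sum, 15.3 kcal/mol, misses its barrier at B3LYP-D3(BJ)/def2-TZVP by 0.7 kcal/mol: within the allowance; taken as it is, the barrier at B3LYP-D3(BJ)/def2-SVP misses that at B3LYP-D3(BJ)/def2-TZVP by 0.4 kcal/mol; this step is one of the 136 steps counted.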